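`c1cc[c:2]([N+:3]#[C-:8])c(-c2ncco2)c1`

Two bonds are at stake in this case, C2-C8 and C2-N3, and you can find both in the reaction as drawn: `c1cc[c:2]([N+:3]#[C-:8])c(-c2ncco2)c1>>c1cc[c:2]([C:8]#[N:3])c(-c2ncco2)c1`. As drawn, from left to right, this step is a rearrangement of an isocyanide to a nitrile.

Let us go through the structures piece by piece, as you would at the board. What do you have on the left? You have a benzene ring with two substituents on neighbouring ring carbons. One of them is the isocyano group. The other is an oxazole, a five-membered ring holding one nitrogen and one oxygen, joined to the benzene ring through the carbon that lies between those two heteroatoms.

What do you have on the right? You have the same two rings, joined in the same way, with a cyano group where the isocyano group stood. Count the atoms on both sides and you find the same set: nothing enters and nothing leaves.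

Now put the labels on. C2 is the benzene carbon that carries the group. In the reactant, C2 is bonded to N3, N3 bears a formal plus charge, and C8 at the end of the group bears a formal minus charge. In the product, C2 is bonded to C8, N3 stands at the end of the group, and neither atom bears a formal charge. So C2-C8 forms and C2-N3 breaks, in the same step.

What stays as it was? The triple bond that joins the two atoms of the group is drawn on both sides. No bond of either ring changes, and C2 stays in the benzene ring throughout.

And what sits at the reacting atoms? C2 has two ring neighbours. One of them carries a hydrogen, and the other carries the oxazole. The attached carbon of that oxazole bears the ring nitrogen and the ring oxygen, and so these two heteroatoms stand close to C2 in the drawing. In the reactant, C8 is bonded to N3 alone. In the product, N3 is bonded to C8 alone.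

Counted from the minimum at the reactant end of the path, the energies are electronic, at B3LYP-D3(BJ)/def2-SVP in the gas phase; how far a bond has come is measured by the share made of its change in Wiberg bond order from end to end of the path. 42.2 kcal/mol up to the saddle point, -19.5 kcal/mol from end to end of the path. The saddle point has C2-C8 at 1.64 Å (bond order 0.69) and C2-N3 at 1.77 Å (bond order 0.46). There the two forming and breaking bonds have come 60% of their way on the mean; in its class, 195 steps computed alike, the median is 61% and eight of ten lie between 53% and 62%: this step lies inside that span. Its class beside two others computed alike, in the order of their median reaction energies; each gives that median and the median of how far the bonds have come at the saddle points: an addition of a singlet carbene to an alkyne (a cyclopropene forms), 45 steps: -66.8 kcal/mol, 26%; this step's class, 195 steps: -19.3 kcal/mol, 61%; a 1,5-electrocyclisation of a vinyldiazo compound to a 3H-pyrazole, 58 steps: -2.4 kcal/mol, 41%. In this step's class the bonds have come within 8 points of the class's median in eight of ten or more of the steps: so much to allow for on a next step of the class. At the more reliable ωB97M-V/def2-TZVP the median reaction energy for the 1,5-electrocyclisation of a vinyldiazo compound to a 3H-pyrazole would be about -9 kcal/mol in place of -2.4 kcal/mol.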